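Student: In `O=[C:2]1[N:3](O)[C:4](=O)[CH2:1]1>>O=[C:2]=[CH2:1].O=[C:4]=[N:3]O`, which bonds have to be made and broken, and how high is the barrier?

Tutor: Take the bonds by their labels: C1-C4 and N3-C2 break, while C1-C2 and N3-C4 each rise to a double bond. The steps classed with this one are steps that start from one molecule, taken from two public data sets and computed anew; they share one pattern of bonds with it: a carbon-carbon bond breaks, a carbon-nitrogen bond breaks, a carbon-carbon single bond becomes a double bond and a carbon-nitrogen single bond becomes a double bond. The class takes in which changing bonds share an atom and leaves out all else in a structure; in size the members go up to 9 non-hydrogen atoms.

Now the molecule itself. The reactant is a four-membered cyclic imide, with the ring running C1, C2, N3, C4 and back to C1. C1 is a methylene carbon bearing two hydrogens. C2 and C4 are carbonyl carbons, each with a double bond to its oxygen, and both are bonded to C1 and to N3. N3 bears a hydroxy group. The two bonds that break lie on opposite sides of the ring and share no atom, and the two that gain double-bond character are the other two sides. At the saddle point, the reacting atoms C1, C2, N3 and C4 form a ring of four atoms. The step cuts one molecule into two. C1-C2, now a double bond, belongs to ketene, where C2 carries double bonds to C1 and to its oxygen. N3-C4, now a double bond, belongs to a hydroxy isocyanate, where C4 carries double bonds to N3 and to its oxygen, and N3 bears C4 and the hydroxy group.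

Measured from the minimum at the reactant end of the path, the two barriers share one level, B3LYP-D3(BJ)/def2-SVP, which also gave geometries and harmonic frequencies; the gas counts as ideal, 1 atm, 298.15 K; in this class one molecule passes through the saddle point. The Gibbs free energy of activation is the electronic barrier plus the changes in zero-point energy and thermal enthalpy, plus the entropy term, which is minus the temperature times the change in entropy. A correction of -4.6 kcal/mol leads from this step's barrier of 49.7 kcal/mol in electronic energy to 45.1 kcal/mol in free energy. -1.8 kcal/mol is the entropy term by itself: translation and nearly all rotation of the single molecule carry through to the saddle point unchanged. The class is counted over 77 steps: their median correction is -3.5 kcal/mol, and four in five of them fall between -4.7 kcal/mol and -2.2 kcal/mol; the step told here lies inside that range. To estimate a further step of this class, take 3.5 kcal/mol off its electronic barrier and expect to be within 1.3 kcal/mol, as for at least four in five counted steps. What the median correction gives here, 46.2 kcal/mol, misses the computed 45.1 kcal/mol by 1.1 kcal/mol: inside the margin.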